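Let us start from the drawing alone, with nothing on the board but the structures: `FC(F)(F)[C:9]1=[C:5](c2ccccc2Cl)[CH2:6][C:2](=[O:4])[CH2:3]1>>[O+:4]#[C-:2].FC(F)(F)[C:9]([C:5](c1ccccc1Cl)=[CH2:6])=[CH2:3]`. The forecaster thought at once of the carbonyl carbon leaving the ring as carbon monoxide, with C3 and C6 ending up as the terminal carbons of a new diene.

As drawn, from left to right, this step is a cheletropic loss of carbon monoxide from a cyclic ketone to a diene.

We read the ring atom by atom. It has five members: the carbonyl carbon C2, the methylene carbons C3 and C6, and the alkene carbons C9 and C5. C2 is bonded to C3, C6 and O4. C3 is joined to C9, C6 is joined to C5, and C9 and C5 share the ring double bond. C9 bears the trifluoromethyl group, and C5 bears the aryl ring with its ortho chlorine. Both substituents sit on alkene carbons, and neither sits on a methylene end. Two bonds break, C6-C2 and C3-C2, and both run to the same carbon. On the product side, C6-C5 rises to a double bond, C9-C3 rises to a double bond, and C5-C9 drops to a single bond. The chain of the diene runs C3, C9, C5, C6, and the departing fragment holds C2 and O4 in a triple bond as drawn.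

What can we say from this drawing about the bonds at the saddle point? The forecaster expected both breaking bonds to be stretched to roughly the same extent. The forecaster reasoned that the aryl group on C5 could conjugate with the forming double bond to C6 and ease the partial electron deficiency there. The forecaster thought that the trifluoromethyl group on C9 would give little help to the bond forming between C9 and C3. The forecaster concluded that C6-C2 should be somewhat longer than C3-C2 at the transition state. On the energy, the forecaster reasoned that a strong pair of bonds at the carbonyl carbon had to be largely broken before the diene conjugation and the triple bond were gained. The forecaster judged that this cost would fix the height of the barrier. The forecaster reasoned that the transition state would be central.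

Now we turn to the calculation, and we fix the convention for the energies: energies are given in electronic energy at ωB97M-V/def2-TZVP//B3LYP-D3(BJ)/def2-SVP in the gas phase, unless something else is named, and a barrier is counted from the reactant at its lowest located minimum. We compare the two ends of the drawing, and the calculation arrives at a reaction energy in electronic energy between the separate, relaxed molecules of the two sides at ωB97M-V/def2-TZVP//B3LYP-D3(BJ)/def2-SVP in the gas phase that comes to 26.0 kcal/mol. We follow the route from the ketone to the two fragments, and the path has a single stage. The climb from the ketone comes out as a 56.7 kcal/mol barrier in electronic energy above the reactant at its lowest located minimum at ωB97M-V/def2-TZVP//B3LYP-D3(BJ)/def2-SVP in the gas phase. The blind forecast of 49.0 kcal/mol for the barrier in electronic energy above the reactant at its lowest located minimum at ωB97M-V/def2-TZVP//B3LYP-D3(BJ)/def2-SVP in the gas phase came out 7.7 kcal/mol too low.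

What about the two bonds to the carbonyl carbon? The ring starts with C6-C2 measuring 1.53 Å at the reactant end of the path. In the optimised saddle point we find C6-C2 measuring 2.14 Å at the transition state. The forecast of 2.15 Å for C6-C2 came out 0.01 Å too long, which counts as a hit. The other bond starts with C3-C2 measuring 1.53 Å at the reactant end of the path. The same saddle point has C3-C2 measuring 2.11 Å at the transition state. The forecast of 2.05 Å for C3-C2 came out 0.06 Å too short, which counts as a hit.

Next we need a measure for the electrons: by bond order is meant the Wiberg bond order in the IAO basis, by charge the IAO charge, at B3LYP-D3(BJ)/def2-SVP. The carbonyl carbon carries a charge of 0.39 e on C2 at the reactant end of the path, and we then read a charge of 0.22 e on C2 at the transition state. The methylene end next to C5 carries a charge of -0.30 e on C6 at the reactant end of the path, and we then read a charge of -0.26 e on C6 at the transition state. The methylene end next to C9 carries a charge of -0.31 e on C3 at the reactant end of the path, and we then read a charge of -0.25 e on C3 at the transition state.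

Around the ring, the saddle point has a C6-C5 bond order of 1.41 and a C9-C3 bond order of 1.40. Between the alkene carbons of the ketone we write up a C5-C9 bond order of 1.35. The bond to oxygen stands at a C2-O4 bond order of 2.27. For the breaking pair, the bond order of C6-C2 at the transition state, 0.40, and that of C3-C2, 0.42, are about the same.

How far have those two bonds come? C6-C2 has covered 59% of the way to its product bond order at the transition state, and C3-C2 has covered 57% of the way to its product bond order. On average the two breaking bonds stand at 58% of their change in bond order. The blind forecast that the transition state would be central holds: the transition state is central.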